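Reaction as drawn, groups before anything else: `O=[C:6]=[CH:1]Cl.Clc1ccccc1[CH:7]=[O:9]>>O=[C:6]1[C@H:1](Cl)[C@@H:7](c2ccccc2Cl)[O:9]1`. The left partner is chloroketene, `O=[C:6]=[CH:1]Cl`. C1 carries one chlorine and one hydrogen; C6 is the central ketene carbon, double-bonded to C1 on one side and to its own oxygen on the other, with no hydrogen and no other group on it. The right partner is an aldehyde, `Clc1ccccc1[CH:7]=[O:9]`. C7 carries one hydrogen and a benzene ring, O9 is the carbonyl oxygen, and that benzene ring has a chlorine on the ring carbon next to the one joined to C7.

The product `O=[C:6]1[O:9][C@H:7](c2ccccc2Cl)[C@H:1]1Cl` holds a four-membered ring, a beta-lactone. Going round that ring: C6, C1, C7, O9, back to C6. What has to happen to get there? C1, the chlorine-bearing end of the ketene, has to bond to C7, and C6 has to bond to O9. Two bonds form, and no bond breaks. C1-C7 forms and C6-O9 forms in the same step. C6 keeps its own oxygen as the lactone carbonyl, while O9 stops being a carbonyl oxygen and becomes the ring oxygen. C1 keeps its chlorine and hydrogen, C7 keeps its hydrogen and its benzene ring, and the chlorine on that benzene ring stays where it is. Every atom of both partners ends up in the product. C1 and C7 each carry four different groups in the product, and both are drawn as stereocentres.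

How high does this step stand? No structure was relaxed in a solvent: each number there rests on single points at the gas-phase geometries and is set against the gas phase; energies are electronic, at B3LYP-D3(BJ)/def2-SVP, the barrier counted from the complex of the two partners; 0.5 kcal/mol or less counts as about the same. For this step the calculation gives a barrier of 16.1 kcal/mol in the gas phase. With the conductor-like model, acetonitrile lowers the barrier by 4.2 kcal/mol; toluene lowers it by 2.1 kcal/mol. In the drawn product both chlorines stay bonded to the carbons they started on. With SMD, acetonitrile lowers the barrier by 4.7 kcal/mol; toluene lowers it by 2.3 kcal/mol. Which of the two continuum models is used, the conductor-like one or SMD, moves the barrier by no more than 0.5 kcal/mol for either solvent. C6 is the carbon that bears both oxygens in the product. Charges are IAO charges. The labelled atoms are C1 and C6 of the ketene and C7 and O9 of the aldehyde: C1-C7 is a new bond, C6-O9 is a new bond, C1-C6 drops to a single bond and C7-O9 drops to a single bond. Signs aside, the labelled atoms bear 0.17 e less charge at the transition state than at the reactant end of the path. Of every 100 steps computed alike whose labelled atoms bear over 0.10 e less charge, signs aside, at the transition state, acetonitrile in the conductor-like model lowers the barrier in 30, leaves it about the same in 35 and raises it in 35: this step is one of the 30 with the lower barrier; in SMD acetonitrile lowers this step's barrier.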